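`CC[N+:3](=[CH2:4])[O-:2].C[C:9](CO)=[CH2:5]`

Student: In the reaction of this nitrone with this alkene, which atoms make up the ring, and how high is the barrier?

Tutor: Let us take the ring and read the structures slowly. It holds five atoms: O2, N3, C4, C9 and C5. Here is the reaction as drawn: `CC[N+:3](=[CH2:4])[O-:2].C[C:9](CO)=[CH2:5]>>CC[N:3]1[CH2:4][C@@:9](C)(CO)[CH2:5][O:2]1`. The step drawn here, read from left to right, is a 1,3-dipolar cycloaddition of a nitrone to an alkene.

On the left stands N3, which bears the ethyl group and a formal positive charge; it holds C4, a methylene end, by a double bond and O2 by a single bond, and O2 carries a formal negative charge. In the other molecule C9 bears a methyl group and a hydroxymethyl group, and a double bond joins it to C5, a second methylene end. Read across the arrow, the drawing demands two new bonds: C4-C9 forms and O2-C5 forms. C4-N3 drops to a single bond, and C9-C5 drops to a single bond. O2 is then bonded to N3 and to C5, so the ring closes. In the product as drawn, N3 keeps the ethyl group, and C9 holds the methyl group, the hydroxymethyl group, C4 and C5. The formal charges on N3 and O2 are gone from that drawing. The transition state in the calculation has the endo shape, with the methyl group as reference.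

Two conventions now. What follows is electronic energy at B3LYP-D3(BJ)/def2-SVP in the gas phase wherever nothing else is named, with each barrier counted from the complex of the two partners. Also, bond orders are Wiberg bond orders in the IAO basis.

Follow the two pairs of atoms along the path, and start with the distances C4-C9 and O2-C5. 2% into the stretch of the path in which the bonds change, the electronic energy at B3LYP-D3(BJ)/def2-SVP in the gas phase stands at 12.6 kcal/mol above the complex of the two partners; C4-C9 is 2.73 Å long (bond order 0.05), O2-C5 is 2.54 Å long (0.06).

Where on the path does the transition state for C4-C9 and O2-C5 lie? The transition state lies at 50% of the stretch of the path in which the bonds change. The path has a single stage.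

How high is the barrier for forming C4-C9 and O2-C5? The calculation arrives at a barrier in electronic energy above the complex of the two partners at B3LYP-D3(BJ)/def2-SVP in the gas phase that comes to 23.6 kcal/mol. Right beside it stands a barrier in electronic energy above the complex of the two partners at ωB97M-V/def2-TZVP//B3LYP-D3(BJ)/def2-SVP in the gas phase that comes to 25.5 kcal/mol.

How far have C4-C9 and O2-C5 come at the transition state? The two forming bonds have made 41% of their change in bond order at the transition state, on average: by that measure (under 40% early, over 60% late) it is central; where it lies on the way, in per cent of the stretch, is another measure.

Now look again at C4-C9 and O2-C5. 77% into the stretch of the path in which the bonds change, the electronic energy at B3LYP-D3(BJ)/def2-SVP in the gas phase stands at 11.8 kcal/mol above the complex of the two partners; C4-C9 is 1.78 Å long (bond order 0.79), O2-C5 is 1.85 Å long (0.70).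

The point at 77% of that stretch is not the path's end: its energy stands 28.7 kcal/mol above the minimum at the product end of the path.

The step has a reaction energy of -16.9 kcal/mol in electronic energy between the minima at the two ends of the path at B3LYP-D3(BJ)/def2-SVP in the gas phase.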